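`CC(C)(C(F)(F)F)[C:5]#[CH:1].C[S:3][OH:9]>>CC(C)(C(F)(F)F)/[CH:5]=[CH:1]/[S@:3](C)=[O:9]`

`CC(C)(c1cccc(Cl)c1)[C:5]#[CH:1].C[S:3][OH:9]>>CC(C)(c1cccc(Cl)c1)/[CH:5]=[CH:1]/[S@:3](C)=[O:9]`

Taken from left to right as drawn, the one reaction is a syn addition of a sulfenic acid to an alkyne over five centres, giving the vinyl sulfoxide and so is the other.

Same in both: one left-hand molecule is the sulfenic acid, with S3 carrying a methyl group and O9, and H9 on O9. The other left-hand molecule is in both cases a terminal alkyne, with C1 at the open end bearing its own hydrogen, C5 triple-bonded to C1, and C5 attached to a quaternary carbon with two methyl groups. Each right-hand side is one molecule, the vinyl sulfoxide.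

New on the right-hand side, for both members: C1-S3, which joins sulfur to the terminal carbon, and C5-H9, which gives the inner alkyne carbon a hydrogen. Gone: O9-H9, leaving O9 with no hydrogen. C5-C1 is drawn triple on the left-hand side and double on the right-hand side. The sulfur-oxygen bond is drawn single on the left-hand side and double on the right-hand side.

The one group that differs is the remaining substituent on the quaternary carbon: a trifluoromethyl group in the trifluoromethyl member, a 3-chlorophenyl group in the 3-chlorophenyl member. That carbon is bonded to C5. The changed group is therefore on no atom whose bonds change but on a neighbour of one: the quaternary carbon stands between it and C5, on the left-hand side and on the right-hand side alike.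

Which member has the lower, that is the more negative, reaction energy is said only for differences above 1.0 kcal/mol; the four reaction energies are electronic energies, computed for the gas phase; the structures of reactants and products were optimised once, at B3LYP-D3(BJ)/def2-SVP, and both levels use them; either member's reaction energy is a difference between the separate, relaxed molecules of the two sides: right-hand side less left-hand side.

At B3LYP/def2-SVP the reaction energy of the trifluoromethyl member is -20.8 kcal/mol and that of the 3-chlorophenyl member -19.6 kcal/mol; the difference comes to 1.2 kcal/mol, and the lower value belongs to the trifluoromethyl member.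

The reaction energies at B3LYP-D3(BJ)/def2-SVP are -27.0 kcal/mol (the trifluoromethyl member) and -26.5 kcal/mol (the 3-chlorophenyl member); neither is named as the lower, since 0.5 kcal/mol is too close to call.

On paper, the 3-chlorophenyl member's reaction forwards and the trifluoromethyl member's backwards add up to an exchange, whose energy is the 3-chlorophenyl member's reaction energy less the trifluoromethyl member's.

The shifts from B3LYP/def2-SVP to B3LYP-D3(BJ)/def2-SVP are -6.2 kcal/mol (the trifluoromethyl member) and -6.9 kcal/mol (the 3-chlorophenyl member); the difference between the two changes by 0.7 kcal/mol, from +1.2 kcal/mol to +0.5 kcal/mol.

In this class, where 217 pairs of 172 reactions are counted, this change of level shifts a reaction energy by 6.9 kcal/mol and the difference within a pair by 0.4 kcal/mol, median sizes; in eight pairs out of ten the difference changes by at most 0.9 kcal/mol; 141 pairs can be ranked at B3LYP/def2-SVP, and at B3LYP-D3(BJ)/def2-SVP the ranking is unchanged in 129, reversed in none and lost, as too close, in 12; that count includes this pair.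

If a further pair from the class is to be judged, take the difference as it stands at B3LYP/def2-SVP and use that value at B3LYP-D3(BJ)/def2-SVP: eight pairs out of ten stay within 0.9 kcal/mol; of the 141 ranked pairs the ranking survives in 129; single reaction energies are shifted at least twice as much, 6.9 kcal/mol against 0.4 kcal/mol in the median; the accuracy of either level is not what these counts test.

For this pair the rule is off by 0.7 kcal/mol, a miss within the 0.9 kcal/mol that covers eight pairs in ten; and a ranking is possible at B3LYP/def2-SVP (the trifluoromethyl member lower) but not at B3LYP-D3(BJ)/def2-SVP.

How often such an estimate holds was counted on some computed cases of the class; for further cases it may hold less often.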